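`N#C[C:9]([CH:4]=[CH2:8])=[CH2:2].c1csc([CH:5]=[O:6])c1`

Let us draw the ring of atoms in which the bonds change: C8, C4, C9, C2, O6, C5, and back to C8. At the saddle point the reacting atoms form a ring of six atoms, and the approach is exo. Four of them come from the diene `N#C[C:9]([CH:4]=[CH2:8])=[CH2:2]`, which carries its cyano group on C9. The other two are the aldehyde carbon and oxygen of `c1csc([CH:5]=[O:6])c1`, with the thiophene ring attached to C5.

Now we read the changes off the drawing. C8-C5 forms and C2-O6 forms. Within the diene, C8-C4 drops to a single bond and C9-C2 drops to a single bond, while C4-C9 rises to a double bond. On the aldehyde side C5-O6 drops to a single bond. What we end with is `N#C[C:9]1=[CH:4][CH2:8][C@H:5](c2cccs2)[O:6][CH2:2]1`, in which C5 keeps its thiophene and C9 keeps its cyano group.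

So much for the structures. The saddle point and the minima on both sides are optimised at B3LYP-D3(BJ)/def2-SVP, and every other level we look at is a single point on those geometries. What we want to know is this: how high is the barrier at the geometry's own level, what does each of the other levels give for it, and by how much does the number differ?

Before any energy goes on the board we fix our convention: energies are given in electronic energy at B3LYP-D3(BJ)/def2-SVP in the gas phase, unless something else is named, and a barrier is counted from the separated molecules. For the step as optimised we write down a barrier of 20.8 kcal/mol in electronic energy above the separated molecules at B3LYP-D3(BJ)/def2-SVP in the gas phase. Beside it goes a reaction energy in electronic energy between the separate, relaxed molecules of the two sides at B3LYP-D3(BJ)/def2-SVP in the gas phase that comes to -22.7 kcal/mol.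

We take the next level in turn, and there the calculation gives a barrier of 23.0 kcal/mol in electronic energy above the separated molecules at M06-2X/6-31G(d)//B3LYP-D3(BJ)/def2-SVP in the gas phase. As for the shift, going from B3LYP-D3(BJ)/def2-SVP to M06-2X/6-31G(d)//B3LYP-D3(BJ)/def2-SVP, in electronic energy in the gas phase, raises the barrier, counted from the separated molecules, by 2.2 kcal/mol. For the product side this single point has a reaction energy in electronic energy between the separate, relaxed molecules of the two sides at M06-2X/6-31G(d)//B3LYP-D3(BJ)/def2-SVP in the gas phase that comes to -28.7 kcal/mol.

Then the third level, where we find a barrier of 27.6 kcal/mol in electronic energy above the separated molecules at ωB97M-V/def2-TZVP//B3LYP-D3(BJ)/def2-SVP in the gas phase. The product side comes with a reaction energy in electronic energy between the separate, relaxed molecules of the two sides at ωB97M-V/def2-TZVP//B3LYP-D3(BJ)/def2-SVP in the gas phase that comes to -23.5 kcal/mol. Against our starting entry, going from B3LYP-D3(BJ)/def2-SVP to ωB97M-V/def2-TZVP//B3LYP-D3(BJ)/def2-SVP, in electronic energy in the gas phase, raises the barrier, counted from the separated molecules, by 6.8 kcal/mol.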